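`Fc1ccccc1[C:9]#[N+:5][S-:3].c1coc([C:2]#[CH:4])c1>>Fc1ccccc1-[c:9]1[n:5][s:3][cH:4][c:2]1-c1ccco1`

`COC(=O)C[C:9]#[N+:5][S-:3].c1coc([C:2]#[CH:4])c1>>COC(=O)C[c:9]1[n:5][s:3][cH:4][c:2]1-c1ccco1`

Each of the two reactions drawn here, read from left to right, is a 1,3-dipolar cycloaddition of a nitrile sulfide to an alkyne.

The 2-fluorophenyl member and the (methoxycarbonyl)methyl member share one alkyne, an ethynylfuran: a terminal carbon C4 bearing hydrogen is triple-bonded to C2, and C2 is joined to a furan ring at the ring carbon next to oxygen. They also share the reacting chain of the other molecule, C9, N5 and S3, with a triple bond C9-N5, a formal positive charge on N5 and a formal negative charge on S3. In both reactions two bonds form: C9-C2 joins one end of the chain to the furan-bearing alkyne carbon, and S3-C4 joins the other end to the hydrogen-bearing one. No bond is drawn as breaking; C9-N5 and C2-C4, each triple in the reactants, stay as bonds of the ring. The one change is the group on C9, an atom of the new bond C9-C2, which places the group directly on a reacting atom. In the 2-fluorophenyl member, C9 carries a benzene ring through a ring carbon, and fluorine stands on the neighbouring ring carbon. In the (methoxycarbonyl)methyl member, C9 carries a methylene carbon, and that carbon carries the methyl ester group. Each product is an isothiazole, a five-membered ring of three carbon atoms, one nitrogen and one sulfur, with nitrogen and sulfur bonded to each other. The ring runs C9, N5, S3, C4, C2 and closes back on C9.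

A barrier means, for both members, the height above the separated molecules; two barriers that lie 1.0 kcal/mol or less apart count as too close to call; the geometries come from B3LYP-D3(BJ)/def2-SVP for both kinds of energy, the harmonic frequencies from the same level; every barrier below is computed at B3LYP-D3(BJ)/def2-SVP in the gas phase; to get the zero-point-corrected energy, the harmonic vibrations' zero-point energy is added to the electronic energy.

In electronic energy the calculation gives 5.8 kcal/mol for the 2-fluorophenyl member and 2.1 kcal/mol for the (methoxycarbonyl)methyl member; between the two lies a gap of 3.7 kcal/mol, the (methoxycarbonyl)methyl member being the lower.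

In the zero-point-corrected energy, the 2-fluorophenyl member has a barrier of 6.1 kcal/mol and the (methoxycarbonyl)methyl member one of 2.8 kcal/mol: the (methoxycarbonyl)methyl member has the lower one, by 3.3 kcal/mol.

With the change of the kind of energy the 2-fluorophenyl member's barrier moves by +0.3 kcal/mol and the (methoxycarbonyl)methyl member's by +0.7 kcal/mol: the gap (the (methoxycarbonyl)methyl member's barrier less the 2-fluorophenyl member's) goes from -3.7 kcal/mol to -3.3 kcal/mol and so moves by 0.4 kcal/mol.

Among 312 counted pairs that 247 reactions of the class form, a barrier's move has a median size of 0.4 kcal/mol, a gap's move one of 0.1 kcal/mol, and eight of ten gaps move by no more than 0.3 kcal/mol; counted over the 99 pairs whose gap is called in electronic energy: the same order in the zero-point-corrected energy in 96, the other order in none, too close to call in 3; the count holds this pair too.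

Turning to a further pair of the class, the gap in electronic energy stands for the gap in the zero-point-corrected energy, give or take 0.3 kcal/mol in eight cases of ten; a barrier by itself moves by 0.4 kcal/mol in the median, at least twice as far as a gap (0.1 kcal/mol); none of these numbers says how accurate the harmonic treatment is.

Here the gap moves by 0.4 kcal/mol and so lies beyond the 0.3 kcal/mol that eight of ten keep; the order of the two holds, with the (methoxycarbonyl)methyl member the lower in electronic energy as in the zero-point-corrected energy.

How often such an estimate holds was counted on some computed cases of the class; for further cases it may hold less often.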